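Bonds to make, read off `Cc1ccc([C:2]#[N+:8][CH2-:6])cc1.C[N:4]=[CH2:7]>>Cc1ccc([C:2]2=[N:8][CH2:6][N:4](C)[CH2:7]2)cc1`: C2-C7 and C6-N4. C7-N4 drops to a single bond, and the carbon-nitrogen triple bond on the left is drawn as a double bond on the right. No bond is drawn as breaking outright.

As drawn, from left to right, this step is a 1,3-dipolar cycloaddition of a nitrile ylide to an imine. Partner A is `[CH2-:6][N+:8]#[C:2]c1ccc(C)cc1`, which bears C2, C6 and N8, and partner B is `[CH2:7]=[N:4]C`, which bears N4 and C7.

Now for what sits around the reacting atoms. C2 carries the methyl-substituted benzene ring, and N8 has the formal plus charge. C6, with the formal minus charge, is a methylene end, and so is C7. N4 carries a methyl group. The product holds a five-membered ring.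

Things to settle. Do C2-C7 and C6-N4 change in the same stretch of the path, or one and then the other? Where does the saddle point lie between the two ends? Which partner hands charge to which? How high is the climb, and where does the step end?

Start with the path. Along the path the bonds change in one stage. In the calculation, along the path C2-C7 and C6-N4 change together.

The saddle point is a structure with a single imaginary frequency of 295i cm-1. Its geometry has lengths of 2.31 Å for C2-C7 and 2.39 Å for C6-N4 at the transition state. For scale, the ring in the product has a C2-C7 distance of 1.52 Å at the product end of the path and a C6-N4 distance of 1.46 Å.

Next, the bonding at the saddle point. The charges are IAO charges and the bond orders are of Wiberg's kind, in the IAO basis, at B3LYP-D3(BJ)/def2-SVP. The new bonds appear as C2-C7 with a bond order of 0.29 at the transition state and C6-N4 with a bond order of 0.22. The bonds already there in the partners appear as C7-N4 with a bond order of 1.69 and C6-N8 with a bond order of 1.52. On average the two forming bonds stand at 26% of their change in bond order, and the saddle point is early. The optimised structure has a synchronicity of 0.87 at the transition state.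

How is the motion shared out in the imaginary mode? Here C2-C7 makes up 33% of the stretching of the two forming bonds in the imaginary mode, and C6-N4 makes up 67% of the stretching of the two forming bonds in the imaginary mode.

On to the direction of charge flow. Partner A has given up 0.15 e of charge at the transition state, and partner B has taken up 0.15 e of charge at the transition state. And the frontier orbitals? The gap from the HOMO of partner B to the LUMO of partner A at B3LYP-D3(BJ)/def2-SVP, 5.4 eV, is larger than the gap from the HOMO of partner A to the LUMO of partner B at B3LYP-D3(BJ)/def2-SVP, 5.1 eV.

Now the climb. Unless the sentence names something else, read every energy as electronic energy at ωB97M-V/def2-TZVP on geometries from B3LYP-D3(BJ)/def2-SVP in the gas phase and every barrier as measured from the complex of the two partners. The calculation gives a barrier of 10.1 kcal/mol at ωB97M-V/def2-TZVP//B3LYP-D3(BJ)/def2-SVP in the gas phase, in electronic energy, above the complex of the two partners. The step ends with a -64.5 kcal/mol reaction energy at ωB97M-V/def2-TZVP//B3LYP-D3(BJ)/def2-SVP in the gas phase, in electronic energy, between the minima at the two ends of the path.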